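In the step `c1ccc([C:4]([CH:8]=[C:10]=[O:9])=[O:6])cc1.C[C:1](C(F)(F)F)=[O:2]>>C[C@@:1]1(C(F)(F)F)[O:6][C:4](c2ccccc2)=[CH:8][C:10](=[O:9])[O:2]1`, a phenyl group sits on C4, the keto carbon of the ketene partner, and a single hydrogen sits on C8, the carbon next to it. C8 is joined on its other side to C10, the central carbon of the ketene unit, and C10 carries O9 as its one further atom. O6 is the keto oxygen on C4. The other molecule is a ketone, `C[C:1](=[O:2])C(F)(F)F`: its carbonyl carbon C1 bears a methyl group and a trifluoromethyl group, and O2 is its carbonyl oxygen.

As drawn, from left to right, this step is a [4+2] cycloaddition of an alpha-oxoketene with a carbonyl compound to a 1,3-dioxin-4-one.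

Two bonds form between the partners. O6-C1 joins the keto oxygen of the ketene partner to the ketone carbon, and C10-O2 joins the central ketene carbon to the ketone oxygen. Neither molecule loses an atom, and no bond breaks outright. The chain O6, C4, C8, C10 supplies four atoms of the new ring, and C1 and O2 supply the other two. The bonds inside these two units change their order. O6-C4 drops to a single bond. C8-C10 drops to a single bond. C4-C8 rises to a double bond. C1-O2 drops to a single bond.

The product `C[C@:1]1(C(F)(F)F)[O:2][C:10](=[O:9])[CH:8]=[C:4](c2ccccc2)[O:6]1` has a six-membered ring of four carbon atoms and two oxygen atoms. In this ring C1 stands between O6 and O2 and keeps its methyl and trifluoromethyl groups, which gives it four different groups and makes it a stereocentre, drawn in one configuration. C4 keeps its phenyl group and is doubly bonded to C8, which keeps its hydrogen. C10 stands between C8 and O2 and carries O9 as a carbonyl oxygen. A path followed from the saddle point down to both ends links the two partners with this product, and O6-C1 and C10-O2 are the two bonds to measure along it.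

At B3LYP-D3(BJ)/def2-SVP in the gas phase: electronic energies, counted from the complex of the two partners; a bond's progress is the share made of its change in Wiberg bond order between the path's two ends. The step has a barrier of 5.1 kcal/mol and a reaction energy of -24.0 kcal/mol. The saddle point has O6-C1 at 2.05 Å (bond order 0.24) and C10-O2 at 2.06 Å (bond order 0.22). There the two forming bonds have come 23% of their way on the mean; in its class, 91 steps computed alike, the median is 24% and eight of ten lie between 21% and 31%: this step lies inside that span. Up to a reaction energy of -23.1 kcal/mol, their median, these steps make up the more downhill half, with saddle points at a median of 23%; the other half at 27%: in this class the bonds have come less far at the saddle points of the more downhill steps; this step is of the more downhill half. Beside two other classes computed alike, from the most downhill on, each with its median reaction energy and the median of how far the bonds have come at its saddle points: a 1,3-dipolar cycloaddition of a sulfine (a thiocarbonyl oxide) to an alkene, 449 steps: -32.0 kcal/mol, 37%; this step's class, 91 steps: -23.1 kcal/mol, 24%; a loss of dihydrogen from a five-membered ring (a 1,4-elimination across the ring), 159 steps: +9.0 kcal/mol, 47%. Within 7 points of the median of this step's class: there lie eight of ten or more of its steps, and so much a next step of the class has to allow for; less far the more downhill that next step is. At the more reliable ωB97M-V/def2-TZVP the median reaction energy for the 1,3-dipolar cycloaddition of a sulfine to an alkene would be about -28 kcal/mol in place of -32.0 kcal/mol.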